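I start at the reactant end, with the two partners as they are drawn. One partner is `CO[C]Cl`. The other is `C[SiH](C)c1cccc(F)c1`. I write the whole step out with labels on the reacting atoms: `C[O:1][C:6]Cl.C[SiH:7](C)c1cccc(F)c1>>C[O:1][C@@H:6](Cl)[Si:7](C)(C)c1cccc(F)c1`.

I read C6 now. It carries O1 and a chlorine atom, and those are its only two neighbours. O1 carries a methyl group. Then I read Si7. It carries two methyl groups, a benzene ring with a fluorine on it, and H7.

Now the right-hand side. In the drawn product C6 carries O1, the chlorine, Si7 and the former H7. The chlorine stays on C6 and O1 stays on C6. Si7 keeps its two methyl groups and its ring. So C6-Si7 forms, C6-H7 forms, and Si7-H7 breaks. Those are two bonds to make and one to lose, all on the same three atoms: C6, Si7 and H7.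

What do I call this step? As drawn, from left to right, this step is an insertion of a singlet carbene into the Si-H bond of a hydrosilane.

Before any number, I fix my terms. Here the level is B3LYP-D3(BJ)/def2-SVP in the gas phase, energies are told in electronic energy and a barrier is measured from the complex of the two partners, save where something else is named. By bond order is meant the Wiberg bond order in the IAO basis, by charge the IAO charge.

The path has a single stage. I take that as given and follow it from the reactant side. The atoms to watch are C6, Si7 and H7, and the bonds are C6-Si7, C6-H7 and Si7-H7. I look at these three bonds partway along. Once 51% of the stretch of the path in which the bonds change lies behind, the electronic energy at B3LYP-D3(BJ)/def2-SVP in the gas phase has come to 9.6 kcal/mol above the complex of the two partners; C6-Si7 measures 2.33 Å (bond order 0.30), C6-H7 measures 1.97 Å (0.17), Si7-H7 measures 1.53 Å (0.72).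

Where does the transition state lie? The transition state is reached at 68% of the stretch of the path in which the bonds change. How high does the path stand there? The calculation gives a 10.9 kcal/mol barrier at B3LYP-D3(BJ)/def2-SVP in the gas phase, in electronic energy, above the complex of the two partners. Beside it I set an 11.6 kcal/mol barrier at ωB97M-V/def2-TZVP//B3LYP-D3(BJ)/def2-SVP in the gas phase, in electronic energy, above the complex of the two partners. How far have the bond changes come there? Judged by how far the bond changes have come at the transition state, 42% on average (under 40% early, over 60% late), the transition state is central; the per cent of the stretch says where it lies on the way, which is another measure.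

I go on to H7. Its bonds to read are C6-H7 and Si7-H7, and I keep C6-Si7 in view. Once 74% of the stretch of the path in which the bonds change lies behind, the electronic energy at B3LYP-D3(BJ)/def2-SVP in the gas phase has come to 10.3 kcal/mol above the complex of the two partners; C6-Si7 measures 2.09 Å (bond order 0.52), C6-H7 measures 1.64 Å (0.42), Si7-H7 measures 1.63 Å (0.46). The point at 74% of that stretch is not the path's end: its energy stands 71.3 kcal/mol above the minimum at the product end of the path. The step as a whole has a reaction energy of -61.0 kcal/mol at B3LYP-D3(BJ)/def2-SVP in the gas phase, in electronic energy, between the minima at the two ends of the path.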